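`COc1cccc([C:7]2=[CH:5][CH2:6][C:4](=O)[O:3][C@H:9]2C)c1`

An aryl ring sits on C7 and a methyl group on C9 in the reaction drawn as `COc1cccc([C:7]2=[CH:5][CH2:6][C:4](=O)[O:3][C@H:9]2C)c1>>COc1cccc(/[C:7]([CH:5]=[CH2:6])=[CH:9]/C)c1.O=[C:4]=[O:3]`. The aryl ring carries a methoxy group meta to its point of attachment. C7 is joined by a double bond to C5, which bears one hydrogen. C6 is a methylene group between C5 and C4. C4 is the carbonyl carbon of a cyclic ester, and O3 is the ester oxygen inside the ring. C9 is a stereocentre: it bears the methyl group and one hydrogen and is bonded to both O3 and C7. The ring of the reactant has six members, five carbons and one oxygen.

The right side of the reaction shows what has to change. The products are the diene `[CH2:6]=[CH:5]/[C:7](=[CH:9]\C)c1cccc(OC)c1` and carbon dioxide, `O=[C:4]=[O:3]`, and the carbon dioxide holds C4, O3 and the carbonyl oxygen of the ester. The ring therefore comes apart at two places: C6-C4 breaks and C9-O3 breaks. The other four ring bonds stay in place and change their order: C6-C5 rises to a double bond, C7-C9 rises to a double bond, O3-C4 rises to a double bond, and C5-C7 drops to a single bond. All six bonds of the ring are thus involved, and no bond forms between atoms that are apart in the reactant. The aryl ring, the methoxy group and the methyl group keep their bonds. In the diene the aryl ring stands on the inner carbon C7 and the methyl group on the end carbon C9, which is now an alkene carbon and no longer a stereocentre.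

Energies are electronic, at B3LYP-D3(BJ)/def2-SVP; the barrier is counted from the minimum at the reactant end of the path; each number in a solvent rests on single points at the gas-phase geometries and is set against the gas phase; 0.5 kcal/mol or less counts as about the same. For the loss of carbon dioxide from the ring, the calculation finds a barrier of 44.6 kcal/mol in the gas phase. In the conductor-like model acetonitrile lowers the barrier by 1.8 kcal/mol and toluene lowers it by 0.9 kcal/mol. In SMD acetonitrile lowers the barrier by 1.5 kcal/mol and toluene lowers it by 0.6 kcal/mol. Which of the two continuum models is used, the conductor-like one or SMD, moves the barrier by no more than 0.5 kcal/mol for either solvent. Charges are IAO charges. The labelled atoms are, as drawn, the carbonyl carbon C4, the ring oxygen O3, the methylene carbon C6, the alkene carbons C5 and C7 and the methyl-bearing carbon C9, and at them C6-C4 and C9-O3 break, C6-C5, C7-C9 and O3-C4 rise to double bonds, and C5-C7 drops to a single bond. The labelled atoms bear about as much charge, whatever its sign, at the transition state as at the reactant end of the path. In every 100 steps computed alike whose labelled atoms bear about as much charge, signs aside, at the transition state, acetonitrile in the conductor-like model lowers the barrier in 46, raises it in 18 and leaves it about the same in 36: this step belongs to the 46 with the lower barrier; in SMD acetonitrile lowers this step's barrier.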